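Let us read the groups off the drawing before we say anything else: `N#C[C@H:3]1[C:1](=O)[CH:9]=[C:7]1c1ccccc1F>>N#C/[CH:3]=[C:7](\c1ccccc1F)[CH:9]=[C:1]=O`. The reactant is a four-membered ring. C1 is the carbonyl carbon, and C3, bonded to it, bears the cyano group and one hydrogen. C9 bears one hydrogen and is double-bonded to C7. C7, bonded to C3, bears the fluorophenyl ring, with its fluorine ortho to that link.

Now we compare the two sides of the board. The ring is gone on the right: C1-C3 breaks. C1-C9 rises to a double bond, C7-C3 rises to a double bond, and C9-C7 drops to a single bond. As drawn, from left to right, this step is an electrocyclic ring opening of a cyclobutenone to a vinylketene.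

Before we ask anything about bond changes, we fix our terms: bond orders are Wiberg bond orders in the IAO basis and charges are IAO charges, at B3LYP-D3(BJ)/def2-SVP. So we have four questions on the board. How far has C1-C3 stretched at the saddle point? What has happened to the three neighbouring bonds by then? Does charge move as C1 and C3 part? And how high is the climb?

We begin with the breaking bond. The optimised structures have C1-C3 measuring 1.60 Å at the reactant end of the path and C1-C3 measuring 2.15 Å at the transition state. The saddle point, which has a single imaginary frequency of 507i cm-1, leaves this bond with a C1-C3 bond order of 0.37 at the transition state. C1-C3 stands at 61% of its change in bond order. Turning to the neighbouring bonds, we find a C1-C9 bond order of 1.32, a C7-C3 bond order of 1.20 and a C9-C7 bond order of 1.40. This is a late transition state.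

Next we follow the charges on the two atoms that are parting. C1 carries 0.38 e on C1 at the reactant end of the path and 0.42 e on C1 at the transition state. C3 carries -0.21 e on C3 at the reactant end of the path and -0.31 e on C3 at the transition state. The path runs in one stage.

That leaves the energy, so we settle the convention on the board: unless something else is named, barriers are counted from the minimum at the reactant end of the path and given in electronic energy, in the gas phase, at ωB97M-V/def2-TZVP//B3LYP-D3(BJ)/def2-SVP. The climb comes out as a 22.7 kcal/mol barrier in electronic energy above the minimum at the reactant end of the path at ωB97M-V/def2-TZVP//B3LYP-D3(BJ)/def2-SVP in the gas phase. Where does the step end? The calculation finds a reaction energy of -0.3 kcal/mol in electronic energy between the minima at the two ends of the path at ωB97M-V/def2-TZVP//B3LYP-D3(BJ)/def2-SVP in the gas phase.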